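Notes to self on `C/[N:1]=[CH:5]/[N-:3][N+:9]#[C:7]C1CCC1>>C[n:1]1[cH:5][n:3][n:9][c:7]1C1CCC1`: the open chain has a methyl group on N1, one hydrogen on C5 and a cyclobutyl ring on C7. N3 carries the formal minus charge and N9 the formal plus. N1 is double-bonded to C5, and C7 is triple-bonded to N9. N1 and C7 are the two ends of a chain of five atoms, and the one new bond joins those ends: C7-N1 forms. No bond is drawn as breaking. The product has a five-membered ring and carries no formal charges, and the methyl group and the cyclobutyl ring stay where they were. Drawn with localised bonds, N3-C5 gains double-bond character, C5-N1 drops to a single bond and C7-N9 drops from a triple to a double bond.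

As drawn, from left to right, this step is a ring closure of an N-imidoyl nitrile imine to a 4H-1,2,4-triazole.

The saddle point and the minima on both sides were optimised at B3LYP-D3(BJ)/def2-SVP, and every other level here is a single point on those geometries. How high is the barrier to closing C7-N1? What is the reaction energy? And how far do these numbers differ from level to level? Unless something else is named, barriers are counted from the reactant at its lowest located minimum and given in electronic energy, in the gas phase, at B3LYP-D3(BJ)/def2-SVP.

For the ring closure, the calculation gives a barrier of 6.4 kcal/mol above the reactant at its lowest located minimum, in electronic energy at B3LYP-D3(BJ)/def2-SVP in the gas phase. Going from open chain to ring comes with a -53.8 kcal/mol reaction energy between the reactant and the product, each at its lowest located minimum, in electronic energy at B3LYP-D3(BJ)/def2-SVP in the gas phase.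

Next, take the dispersion term away. That leaves a barrier of 7.1 kcal/mol above the reactant at its lowest located minimum, in electronic energy at B3LYP/def2-SVP//B3LYP-D3(BJ)/def2-SVP in the gas phase. The reaction side of the same single point is a -51.2 kcal/mol reaction energy between the reactant and the product, each at its lowest located minimum, in electronic energy at B3LYP/def2-SVP//B3LYP-D3(BJ)/def2-SVP in the gas phase. At B3LYP-D3(BJ)/def2-SVP, in electronic energy, the D3(BJ) dispersion term moves the barrier, counted from the reactant at its lowest located minimum, by 0.7 kcal/mol: the two values count as about the same.

Now a different functional, with a different basis set as well. This single point has a barrier of 5.9 kcal/mol above the reactant at its lowest located minimum, in electronic energy at PBE0-D3(BJ)/def2-TZVP//B3LYP-D3(BJ)/def2-SVP in the gas phase. Its reaction side is a -58.0 kcal/mol reaction energy between the reactant and the product, each at its lowest located minimum, in electronic energy at PBE0-D3(BJ)/def2-TZVP//B3LYP-D3(BJ)/def2-SVP in the gas phase. Against the geometry's own level, from B3LYP-D3(BJ)/def2-SVP to PBE0-D3(BJ)/def2-TZVP//B3LYP-D3(BJ)/def2-SVP the barrier, counted from the reactant at its lowest located minimum, moves by 0.5 kcal/mol: the two values count as about the same; both barriers are in electronic energy in the gas phase.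

Two single points remain; they share a functional and differ in basis set. The first of the pair has a barrier of 5.5 kcal/mol above the reactant at its lowest located minimum, in electronic energy at ωB97X-D/6-311+G(d,p)//B3LYP-D3(BJ)/def2-SVP in the gas phase. It pairs with a -59.8 kcal/mol reaction energy between the reactant and the product, each at its lowest located minimum, in electronic energy at ωB97X-D/6-311+G(d,p)//B3LYP-D3(BJ)/def2-SVP in the gas phase. For this pair member, from B3LYP-D3(BJ)/def2-SVP to ωB97X-D/6-311+G(d,p)//B3LYP-D3(BJ)/def2-SVP the barrier, counted from the reactant at its lowest located minimum, moves by 0.9 kcal/mol: the two values count as about the same; both barriers are in electronic energy in the gas phase.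

The other basis set yields a barrier of 6.2 kcal/mol above the reactant at its lowest located minimum, in electronic energy at ωB97X-D/def2-TZVP//B3LYP-D3(BJ)/def2-SVP in the gas phase. Alongside it stands a -59.0 kcal/mol reaction energy between the reactant and the product, each at its lowest located minimum, in electronic energy at ωB97X-D/def2-TZVP//B3LYP-D3(BJ)/def2-SVP in the gas phase. Last shift for these notes: from B3LYP-D3(BJ)/def2-SVP to ωB97X-D/def2-TZVP//B3LYP-D3(BJ)/def2-SVP the barrier, counted from the reactant at its lowest located minimum, moves by 0.2 kcal/mol: the two values count as about the same; both barriers are in electronic energy in the gas phase.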